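Let us start with what sits on the reacting atoms, and put the whole step on the board: `CC(=O)O/[CH:1]=[CH:3]/[CH:4]=[CH2:2].O=C[C:9](F)=[CH2:5]>>CC(=O)O[C@@H:1]1[CH:3]=[CH:4][CH2:2][C@:9](F)(C=O)[CH2:5]1`. C1, at one end of the diene, carries the ester oxygen of the acetoxy group and one hydrogen, while C2, at the other end, is a bare methylene. On the partner, C9 carries a fluorine and a formyl group, and its neighbour C5 is a methylene end. As drawn, from left to right, this step is a Diels-Alder reaction.

Two new bonds appear as drawn: C2-C9 joins the methylene end of the diene to the fluorine-bearing carbon, and C1-C5 joins the oxygen-bearing carbon to the other methylene end. C4-C3 rises to a double bond, while C2-C4, C3-C1 and C9-C5 each drop to a single bond. The product is a six-membered ring.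

The saddle point on our board is endo, with its six reacting atoms in a ring and the formyl group s-cis to the C9-C5 double bond, and it was optimised, along with the minima on both sides, at B3LYP-D3(BJ)/def2-SVP. Every other level here is a single point on those structures. How high is this saddle point at each level? And how far apart do the numbers lie?

One convention for everything on the board: unless the sentence names something else, read every energy as electronic energy at B3LYP-D3(BJ)/def2-SVP in the gas phase and every barrier as measured from the separated molecules. For the saddle point, the calculation gives a 9.3 kcal/mol barrier in electronic energy above the separated molecules at B3LYP-D3(BJ)/def2-SVP in the gas phase. With the other functional on the same basis set, we write down a 13.6 kcal/mol barrier in electronic energy above the separated molecules at ωB97X-D/def2-SVP//B3LYP-D3(BJ)/def2-SVP in the gas phase. The second basis set brings us to a 17.5 kcal/mol barrier in electronic energy above the separated molecules at ωB97X-D/def2-TZVP//B3LYP-D3(BJ)/def2-SVP in the gas phase.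

Now the whole step, from one side of the arrow to the other, in the same order. We begin with a reaction energy that comes to -45.1 kcal/mol in electronic energy between the separate, relaxed molecules of the two sides at B3LYP-D3(BJ)/def2-SVP in the gas phase. The other functional on the same basis set gives a reaction energy that comes to -52.7 kcal/mol in electronic energy between the separate, relaxed molecules of the two sides at ωB97X-D/def2-SVP//B3LYP-D3(BJ)/def2-SVP in the gas phase. The second basis set gives a reaction energy that comes to -46.5 kcal/mol in electronic energy between the separate, relaxed molecules of the two sides at ωB97X-D/def2-TZVP//B3LYP-D3(BJ)/def2-SVP in the gas phase.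

Back to the saddle point, and we set the barriers against each other. With B3LYP-D3(BJ)/def2-SVP as the reference, ωB97X-D/def2-SVP//B3LYP-D3(BJ)/def2-SVP gives a barrier, counted from the separated molecules, that is 4.3 kcal/mol higher, in electronic energy in the gas phase. On the second basis set, with B3LYP-D3(BJ)/def2-SVP as the reference, ωB97X-D/def2-TZVP//B3LYP-D3(BJ)/def2-SVP gives a barrier, counted from the separated molecules, that is 8.2 kcal/mol higher, in electronic energy in the gas phase.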